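What has to be made and broken in `C/[N:9]=[N+:2](\C)[N-:8]C(=O)C(F)(F)F.C[C:7](C)=[CH2:1]>>C[N:9]1[N:2](C)[N:8](C(=O)C(F)(F)F)[C:7](C)(C)[CH2:1]1`, and what does the barrier of this step come to?

As drawn, from left to right, this step is a 1,3-dipolar cycloaddition of an azimine to an alkene.

Two bonds have to be made: N9-C1 and N8-C7. None of the drawn bonds breaks. N9-N2 drops to a single bond, and C1-C7 drops to a single bond. Let us take the two molecules in turn and read each atom off the drawing.

The azimine `C/[N:9]=[N+:2](\C)[N-:8]C(=O)C(F)(F)F` is an open chain of three nitrogens, with N2 between N9 and N8. N9 is the end that carries a methyl group, and it is joined to N2 by the double bond. N2 carries a methyl group of its own and the formal positive charge. N8 is the other end: it carries the formal negative charge and is joined to N2 by a single bond. N8 also bears a carbonyl carbon, and that carbon bears a trifluoromethyl group. The two formal charges cancel, and the molecule is neutral overall.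

The alkene `[CH2:1]=[C:7](C)C` has four carbons. C1 is a methylene end with two hydrogens, and C7 bears two methyl groups. As drawn, N9 pairs with the methylene end C1, and N8 pairs with C7.

At the saddle point the reacting atoms form a ring of five atoms.

The product `C[N:9]1[CH2:1][C:7](C)(C)[N:8](C(=O)C(F)(F)F)[N:2]1C` has a new saturated ring of five atoms, closed by N9-C1 and N8-C7, with three nitrogens in a row and two carbons. In it N9, N2 and N8 each have three single bonds and no formal charge, C7 is a ring carbon with its two methyl groups, and C1 is a ring methylene.

The geometries come from B3LYP-D3(BJ)/def2-SVP; the barriers, electronic energies in the gas phase, count from the separated molecules.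

This step's barrier is 17.8 kcal/mol at B3LYP/def2-SVP and 7.0 kcal/mol at B3LYP-D3(BJ)/def2-SVP: it moves by -10.8 kcal/mol.

Of its class 162 steps are computed alike: for them that move has a median of -10.3 kcal/mol, and eight of ten lie between -11.6 kcal/mol and -8.5 kcal/mol: this step lies inside that span.

Add the class's median to a barrier at B3LYP/def2-SVP: in eight of ten or more of these steps the sum lay within 1.8 kcal/mol of the barrier at B3LYP-D3(BJ)/def2-SVP; on a next step of the class allow for as much.

This step's own sum, 7.5 kcal/mol, misses its barrier at B3LYP-D3(BJ)/def2-SVP by 0.5 kcal/mol: within the allowance; with nothing added the two barriers lie 10.8 kcal/mol apart; this step is itself among the 162 steps counted. On the same geometries the more reliable ωB97M-V/def2-TZVP gives this step a barrier of 14.7 kcal/mol.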